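`C/[N+:8]([CH2-:2])=[CH:1]\C#N.N#C[C:7]#[CH:6]`

Cyano groups sit on two of the reacting carbons, C1 of the ylide and C7 of the alkyne, in the reaction as drawn: `C/[N+:8]([CH2-:2])=[CH:1]\C#N.N#C[C:7]#[CH:6]>>C[N:8]1[CH2:2][C:7](C#N)=[CH:6][C@H:1]1C#N`. The step drawn here, read from left to right, is a 1,3-dipolar cycloaddition of an azomethine ylide to an alkyne.

The first partner, `[CH2-:2]/[N+:8](C)=[CH:1]/C#N`, is an open-chain ylide. Its N8 bears a methyl group and a formal plus charge, C2 is a methylene end with a formal minus charge, and C1 is double-bonded to N8 and carries one hydrogen. The second partner, `[CH:6]#[C:7]C#N`, is a terminal alkyne, with one hydrogen on C6. On the product side stands one neutral molecule, `C[N:8]1[CH2:2][C:7](C#N)=[CH:6][C@H:1]1C#N`, a five-membered ring made up of N8, C2, C7, C6 and C1. Two new bonds link the partners: C1-C6 forms between the substituted ylide carbon and the hydrogen-bearing alkyne carbon, and C2-C7 forms between the methylene end and the other alkyne carbon. No bond breaks. C6-C7 drops to a double bond within the ring. The nitrogen N8 ends with three single bonds and no formal charge. C1 is drawn as a stereocentre, with four different groups around it: a hydrogen, a cyano group, N8 and C6.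

The two levels differ in how the energy is computed, not in the structures: the geometries are those of B3LYP-D3(BJ)/def2-SVP; each reaction energy is taken between the separate, relaxed molecules of the two sides; the energies are electronic, in the gas phase. At B3LYP/def2-SVP this step's reaction energy is -66.8 kcal/mol; at B3LYP-D3(BJ)/def2-SVP it is -72.3 kcal/mol, a shift of -5.5 kcal/mol. Over 482 counted steps of this class, the median shift is -7.4 kcal/mol, with eight of ten between -9.2 kcal/mol and -6.0 kcal/mol; this step is among those counted and lies over that span. For a further step of this class, the estimate of the reaction energy at B3LYP-D3(BJ)/def2-SVP is the value at B3LYP/def2-SVP less 7.4 kcal/mol, give or take 1.8 kcal/mol, that span's farthest reach from its median; what the margin covers is the shift's spread among the counted steps, not the error of either level. For this step the rule yields -66.8 kcal/mol less 7.4 kcal/mol, that is -74.2 kcal/mol; at B3LYP-D3(BJ)/def2-SVP the calculation gives -72.3 kcal/mol, 1.9 kcal/mol away, outside the margin.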